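A: The forecaster saw the structures, the bonds that change, the level and the medium, and it saw no number of the calculation. This is what lay in front of it: `c1c([C@@H](C)[N:3](CC)Cc2csc(C)n2)cc(cc1)O.c1c(ccc(F)c1)[CH2:1][Br:5]>>CC[N@+:3](Cc1csc(C)n1)([C@H](C)c1cccc(O)c1)[CH2:1]c1ccc(F)cc1.[Br-:5]`

B: What can be read off that drawing?

A: As drawn, the step is a displacement of halide from an alkyl halide by a tertiary amine.

A: The nitrogen N3 of the substrate carries an ethyl group, a methylene bearing a methylthiazole ring, and a carbon bearing a methyl group and a hydroxyphenyl ring. In the fluorobenzyl bromide, C1 is a methylene carbon between the ring and Br5. N3-C1 forms and C1-Br5 breaks. Two neutral molecules give a cation and bromide.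

B: What did the forecaster make of that?

A: The forecaster judged that only the attraction inside the separating ion pair would stabilise the charge, and that the transition state would be late.

B: And the energy?

A: The forecaster thought that the ring next to C1 would help, while the three groups on N3 would raise the barrier. It reasoned that bringing two molecules together would add a free-energy cost on top.

B: And the two lengths?

A: A late transition state should stretch C1-Br5 past its normal length. The forecaster reasoned that N3-C1 would be nearly formed but kept somewhat long by the groups on N3.

B: Then to the numbers. Where do they come from?

A: The neural network potential OrbMol v2 produced the energies and coordinates. The scale is gas-phase free energy (298 K, 1 atm, Grimme's treatment of low modes), from the isolated molecules, unless said otherwise.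

B: How high is it?

A: The calculation shows a 37.0 kcal/mol barrier. The blind forecast of 28.0 kcal/mol for the barrier lies 9.0 kcal/mol under the calculated value. The barrier is that of a single initial conformer.

B: Now the bond to bromine.

A: GFN2-xTB yielded charges and Wiberg bond orders. That bond has C1-Br5 measuring 1.97 Å at the start of the path and a C1-Br5 distance of 2.62 Å at the transition state. The forecast of 2.50 Å for C1-Br5 is 0.12 Å shorter than the calculated value.

B: What do the bond orders say?

A: The two changing bonds show an N3-C1 bond order of 0.34 and a C1-Br5 bond order of 0.44.

B: And the length of the bond to nitrogen?

A: The optimised structures have an N3-C1 separation of 1.53 Å in the path's last minimum and an N3-C1 distance of 2.05 Å at the saddle. The guess of 2.05 Å for N3-C1 is exactly the calculated value. The potential aims to copy ωB97M-V/def2-TZVPD.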